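Which bonds have to be made, and which have to change, in `CCC[C:4](CCC)=[C:9]=O.[CH:8]#[CH:5]>>CCC[C:4]1(CCC)[C:9](=O)[CH:8]=[CH:5]1`? You need C4-C5 and C9-C8 as new bonds, and you need to look again at C4-C9 and C8-C5, which stand on both sides of the arrow.

The step drawn here, read from left to right, is a [2+2] cycloaddition of a ketene with an alkyne to a cyclobutenone.

What are you looking at on the left? `CCC[C:4](=[C:9]=O)CCC` is the ketene, with C4 double-bonded to C9 and C9 double-bonded to an oxygen atom. What sits on C4? Two propyl groups, and no hydrogen. Its partner, `[CH:8]#[CH:5]`, is ethyne: C8 and C5 are joined by a triple bond, and each of the two carries one hydrogen atom.

And on the right? One molecule, `CCC[C:4]1(CCC)[CH:5]=[CH:8][C:9]1=O`, stands there, with a four-membered ring. Read the labels and you see which end goes where: the propyl-bearing C4 takes C5, and the carbonyl carbon C9 takes C8. C4-C9 drops to a single bond, and C8-C5 drops to a double bond. Where is the oxygen on the right? On C9, now a ring atom and a ketone carbon.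

The level is B3LYP-D3(BJ)/def2-SVP in the gas phase, for geometries and harmonic frequencies too; the class is one in which two molecules become one; both reaction energies are taken between the separate, relaxed molecules of the two sides, the reactant side's energy being taken off the product side's; 298.15 K, every species an ideal gas at 1 atm. The correction of this step is +15.0 kcal/mol: its reaction energy is -44.7 kcal/mol in electronic energy and -29.7 kcal/mol in free energy. By itself the entropy term is +12.1 kcal/mol: of two molecules' translation and rotation only one molecule's is left in the product; the remaining +2.9 kcal/mol of the correction comes from zero-point energy and thermal enthalpy. Over all 22,021 computed steps in which two molecules become one, whatever their class, none larger than 28 non-hydrogen atoms, the correction has a median of +18.1 kcal/mol, and four in five lie between +16.1 kcal/mol and +19.7 kcal/mol; where no class is known, add 18.1 kcal/mol to the electronic reaction energy and keep a margin of 2.0 kcal/mol. The margin is too narrow for some kinds of joining, though, whose correction is only about 15 kcal/mol. Among 76 counted steps of this class the median correction is +15.9 kcal/mol; +15.0 kcal/mol to +17.3 kcal/mol holds four in five; this step lies at the lower end of that range. The class's rule gives a further step's reaction energy in free energy as its electronic reaction energy plus 15.9 kcal/mol, give or take 1.4 kcal/mol, as far as that range reaches from the median; it is the correction's spread that the margin measures: how accurate the reaction energy is at this level is another matter. For this step the coarser estimate is -26.6 kcal/mol, the computed value -29.7 kcal/mol: 3.1 kcal/mol away, outside the coarser rule's margin of 2.0 kcal/mol. By the class's rule the estimate is -44.7 kcal/mol plus 15.9 kcal/mol, or -28.8 kcal/mol: a gap of 0.9 kcal/mol to the computed -29.7 kcal/mol, inside that rule's margin of 1.4 kcal/mol; on this step the class's rule is the closer of the two.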